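The forecaster could see the drawn structures, the list of bonds that change, the method and the medium; it could see no energy, no distance and no bond order from the calculation. The reactant `[H]/N=[CH:4]/[C:5](=[O:1])[NH:9]N` carries an imine carbon C4 joined to a carbonyl carbon C5, and C5 in turn carries the oxygen O1 and the nitrogen N9, which bears a terminal amino group. The products are `[O+:1]#[C-:5]` and `[H]/N=[CH:4]/[NH:9]N`. Reading one side against the other gives the whole event. The bond C5-C4 breaks, the bond N9-C5 breaks, and the bond N9-C4 forms, so the carbonyl carbon leaves with its oxygen while its two former neighbours join each other. Three of the four labelled atoms, C4, C5 and N9, make up a ring at the transition state, and O1 stays outside it.

The forecaster reasoned that the lone pair on N9 is shared with the carbonyl group in the manner of an amide. It thought that this sharing strengthens the bond from N9 to C5 and would make its cleavage costly. In the forecaster's view the imine carbon should be a reasonable electrophilic target for the incoming nitrogen, and it assumed that the imine nitrogen could take up the shift of charge. The terminal amino group was expected to add a push through its own lone pair. The forecaster argued that two strong bonds would have to give way in the same motion, and it mistakenly judged that the tightening of the carbon-oxygen pair would be the only compensation, when the forming N9-C4 bond also compensates. The forecaster concluded that the barrier should stand above those of ordinary rearrangements. For the geometry, the forecaster pictured the migrating nitrogen about midway between its old and its new partner, and it expected both distances to be stretched. Bond making and bond breaking were expected to balance, and the forecaster assumed a limited overall change in energy. From these two points the forecaster inferred a central transition state.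

The calculated geometry comes next, beginning with the new bond. The optimised saddle point has an N9-C4 distance of 1.67 Å at the transition state, against an N9-C4 distance of 1.37 Å at the product end of the path. On this contact, the blind forecast of 1.75 Å for N9-C4 at the transition state is 0.08 Å longer than the calculated value and counts as a hit. The amide-type bond starts from an N9-C5 distance of 1.36 Å at the reactant end of the path and reaches an N9-C5 distance of 1.57 Å at the transition state. The forecast of 1.80 Å for N9-C5 is 0.23 Å longer than the calculated value. The third edge of the ring goes from a C5-C4 distance of 1.51 Å at the reactant end of the path to a C5-C4 distance of 1.72 Å at the transition state. The stationary point has a single imaginary frequency of 639i cm-1.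

How far each bond has come is a question of bond order, and a convention is needed for it: by bond order is meant the Wiberg bond order in the IAO basis, by charge the IAO charge, at B3LYP-D3(BJ)/def2-SVP. In the calculation N9-C4 has made 53% of its change in bond order at the transition state, and C5-C4 has made 37% of its change in bond order. For the remaining ring bond, N9-C5 has made 36% of its change in bond order. Over the ring as a whole, the three forming and breaking bonds have made 42% of their change in bond order on average. Outside the ring the computed structure shows C5-O1 with a bond order of 1.91. As to the course of the events, along the path the bonds change in one stage. Regarding the place of the saddle point on the path, the blind forecast that the transition state would be central holds: the transition state is central.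

The energies remain, and their convention is fixed here: unless something else is named, an energy here is an electronic energy at ωB97M-V/def2-TZVP on geometries from B3LYP-D3(BJ)/def2-SVP in the gas phase, and a barrier is counted from the minimum at the reactant end of the path. Between reactant and products the calculation finds a reaction energy in electronic energy between the minima at the two ends of the path at ωB97M-V/def2-TZVP//B3LYP-D3(BJ)/def2-SVP in the gas phase that comes to 13.2 kcal/mol. The climb to the three-membered arrangement of C4, C5 and N9 comes out as a barrier in electronic energy above the minimum at the reactant end of the path at ωB97M-V/def2-TZVP//B3LYP-D3(BJ)/def2-SVP in the gas phase that comes to 86.6 kcal/mol. Set against that number, the blind forecast of 58.0 kcal/mol for the barrier in electronic energy above the minimum at the reactant end of the path at ωB97M-V/def2-TZVP//B3LYP-D3(BJ)/def2-SVP in the gas phase lies 28.6 kcal/mol under the calculated value.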